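The bonds to make in `CC(=O)/[CH:2]=[CH:3]/[CH:8]=[CH:5]/C.C[N:7]=[O:4]>>CC(=O)[C@H:2]1[CH:3]=[CH:8][C@@H:5](C)[O:4][N:7]1C` are C2-N7 and C5-O4. The step drawn here, read from left to right, is a hetero-Diels-Alder reaction of a diene with a heterodienophile.

The diene is `C/[CH:5]=[CH:8]/[CH:3]=[CH:2]/C(C)=O`, an open chain of seven carbons. Its reacting stretch runs C2, C3, C8, C5, with double bonds at C2-C3 and C8-C5, both drawn trans. The two termini are different: C2 carries an acetyl group and C5 carries a methyl group. C3 and C8 carry one hydrogen each. The heterodienophile is `C[N:7]=[O:4]`, nitrosomethane: N7 carries a methyl group and a double bond to O4, and O4 carries nothing further.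

Keep the pairing straight, as drawn: nitrogen N7 bonds to C2, the carbon with the acetyl group, and oxygen O4 bonds to C5, the carbon with the methyl group. Nothing is marked as breaking outright; four bonds change order instead. C2-C3 drops to a single bond, C8-C5 drops to a single bond, and N7-O4 drops to a single bond. C3-C8 rises to a double bond. The carbon-oxygen double bond of the acetyl group is outside these changes.

At the saddle point the reacting atoms form a ring of six atoms, and the shape is endo, with the acetyl carbonyl group s-cis to the C2-C3 double bond.

The product, `CC(=O)[C@H:2]1[CH:3]=[CH:8][C@@H:5](C)[O:4][N:7]1C`, has a new six-membered ring with oxygen and nitrogen side by side and one carbon-carbon double bond, C3-C8. C2 now bears the acetyl group, a hydrogen and N7; C5 bears the methyl group, a hydrogen and O4; N7 keeps its methyl group. Both C2 and C5 are drawn as stereocentres.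

Gas phase, electronic energies, barriers from the separated molecules; the geometries come from B3LYP-D3(BJ)/def2-SVP. From M06-2X/def2-TZVP to ωB97M-V/def2-TZVP this step's barrier goes from 12.6 kcal/mol to 13.1 kcal/mol: by +0.5 kcal/mol. Of its class 638 steps are computed alike: for them that move has a median of -0.2 kcal/mol, and eight of ten lie between -1.2 kcal/mol and +0.8 kcal/mol: this step lies inside that span. The class's median move, -0.2 kcal/mol, is small: what counts on a next step of this class computed alike is the allowance: the barrier at M06-2X/def2-TZVP with the median added came within 1.0 kcal/mol of the barrier at ωB97M-V/def2-TZVP in eight of ten or more of these steps. This step's own sum, 12.4 kcal/mol, misses its barrier at ωB97M-V/def2-TZVP by 0.7 kcal/mol: within the allowance.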